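I start with the ring of `CC(C)C[C@H:2]1[CH:9]=[CH:3][CH2:6][S:5]1(=O)=O`. It has five atoms. S5 carries two oxygens and is bonded to C2 and C6. C2 bears the isobutyl group. C6 is a plain methylene. C9 and C3 hold the ring double bond, and each sits next to one of those carbons. Both C2-S5 and C6-S5 break. C2-C9 rises to a double bond, and so does C3-C6. C9-C3 drops to a single bond.

As drawn, from left to right, this step is a cheletropic loss of sulfur dioxide from a 3-sulfolene to a diene.

What should this cost? The forecaster reasoned that breaking two carbon-sulfur bonds is expensive. The forecaster expected the new conjugation to recover a good part of that expense. The loss of sulfur dioxide should still be uphill in electronic energy, eased slightly by the alkyl group. The forecaster pictured both bonds breaking in a single event, so the barrier should stay under the full price of the two bonds.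

I fix my terms before I go on: the level is ωB97M-V/def2-TZVP//B3LYP-D3(BJ)/def2-SVP in the gas phase and the energies are given in electronic energy, unless something else is named; a barrier is counted from the reactant at its lowest located minimum. The calculation gives a barrier in electronic energy above the reactant at its lowest located minimum at ωB97M-V/def2-TZVP//B3LYP-D3(BJ)/def2-SVP in the gas phase that comes to 32.2 kcal/mol. On the height of the climb, the blind forecast of 32.0 kcal/mol for the barrier in electronic energy above the reactant at its lowest located minimum at ωB97M-V/def2-TZVP//B3LYP-D3(BJ)/def2-SVP in the gas phase lies 0.2 kcal/mol under the calculated value and counts as a hit.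

I turn to the two ends of the step. Between them lies a reaction energy of 17.1 kcal/mol in electronic energy between the separate, relaxed molecules of the two sides at ωB97M-V/def2-TZVP//B3LYP-D3(BJ)/def2-SVP in the gas phase. The blind forecast of 13.0 kcal/mol for the reaction energy in electronic energy between the separate, relaxed molecules of the two sides at ωB97M-V/def2-TZVP//B3LYP-D3(BJ)/def2-SVP in the gas phase lies 4.1 kcal/mol under the calculated value.

I stay with the same saddle point and change the kind of energy. Zero-point energy is the vibrational energy a molecule keeps even in its lowest state. Adding it gives a barrier in electronic energy with zero-point energy above the reactant at its lowest located minimum at ωB97M-V/def2-TZVP//B3LYP-D3(BJ)/def2-SVP in the gas phase that comes to 30.2 kcal/mol. Going from electronic energy to electronic energy with zero-point energy at B3LYP-D3(BJ)/def2-SVP in the gas phase lowers the barrier, counted from the reactant at its lowest located minimum, by 2.0 kcal/mol.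

Enthalpy is next, and here I find a barrier in enthalpy above the reactant at its lowest located minimum at ωB97M-V/def2-TZVP//B3LYP-D3(BJ)/def2-SVP in the gas phase that comes to 30.6 kcal/mol. Going from electronic energy to enthalpy at B3LYP-D3(BJ)/def2-SVP in the gas phase lowers the barrier, counted from the reactant at its lowest located minimum, by 1.6 kcal/mol.

Free energy comes then, harmonic first, with a barrier in free energy (harmonic, 1 atm) above the reactant at its lowest located minimum at ωB97M-V/def2-TZVP//B3LYP-D3(BJ)/def2-SVP in the gas phase that comes to 29.4 kcal/mol. Going from electronic energy to free energy (harmonic, 1 atm) at B3LYP-D3(BJ)/def2-SVP in the gas phase lowers the barrier, counted from the reactant at its lowest located minimum, by 2.8 kcal/mol.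

I treat the low modes after Grimme and have a barrier in free energy (low modes after Grimme, 1 atm) above the reactant at its lowest located minimum at ωB97M-V/def2-TZVP//B3LYP-D3(BJ)/def2-SVP in the gas phase that comes to 29.5 kcal/mol. Going from electronic energy to free energy (low modes after Grimme, 1 atm) at B3LYP-D3(BJ)/def2-SVP in the gas phase lowers the barrier, counted from the reactant at its lowest located minimum, by 2.7 kcal/mol.

The standard state is my last switch. The harmonic treatment gives a barrier in free energy (harmonic, 1 M) above the reactant at its lowest located minimum at ωB97M-V/def2-TZVP//B3LYP-D3(BJ)/def2-SVP in the gas phase that comes to 29.4 kcal/mol. The Grimme treatment gives a barrier in free energy (low modes after Grimme, 1 M) above the reactant at its lowest located minimum at ωB97M-V/def2-TZVP//B3LYP-D3(BJ)/def2-SVP in the gas phase that comes to 29.5 kcal/mol.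

I keep the geometries and change the method. The barrier in electronic energy above the reactant at its lowest located minimum in the gas phase, always with the saddle point and the minima on both sides as optimised at B3LYP-D3(BJ)/def2-SVP, comes to 19.2 kcal/mol at B3LYP-D3(BJ)/def2-SVP, 21.2 kcal/mol at B3LYP-D3(BJ)/6-31G(d), 27.2 kcal/mol at M06-2X/6-311+G(d,p), 27.7 kcal/mol at ωB97X-D/6-311+G(d,p) and 32.2 kcal/mol at ωB97M-V/def2-TZVP.

I take the shifts one by one, starting with the same functional. In electronic energy in the gas phase, the change from B3LYP-D3(BJ)/def2-SVP to B3LYP-D3(BJ)/6-31G(d)//B3LYP-D3(BJ)/def2-SVP raises the barrier, counted from the reactant at its lowest located minimum, by 2.0 kcal/mol.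

Two other functionals remain. In electronic energy in the gas phase, the change from B3LYP-D3(BJ)/def2-SVP to M06-2X/6-311+G(d,p)//B3LYP-D3(BJ)/def2-SVP raises the barrier, counted from the reactant at its lowest located minimum, by 8.1 kcal/mol. In electronic energy in the gas phase, the change from B3LYP-D3(BJ)/def2-SVP to ωB97X-D/6-311+G(d,p)//B3LYP-D3(BJ)/def2-SVP raises the barrier, counted from the reactant at its lowest located minimum, by 8.6 kcal/mol.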